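`F[B-:6](F)([CH2:3][CH:9]=[CH2:8])[N+:4](Cc1ccco1)=[CH2:2]>>F[B:6](F)[N:4](Cc1ccco1)[CH2:2][CH2:8][CH:9]=[CH2:3]`

`CCCC[N+:4]([B-:6](F)(F)[CH2:3][CH:9]=[CH2:8])=[CH2:2]>>CCCC[N:4]([B:6](F)F)[CH2:2][CH2:8][CH:9]=[CH2:3]`

The two reactions drawn here belong to one class: read from left to right, each is a transfer of the allyl group from boron to the imine carbon within the adduct of an allylborane with an imine, over a ring of six, giving an aminoborane.

Both reactions share one reacting frame. B6 carries two fluorines and an allyl group bound through C3, with C9 and C8 joined by a double bond. B6 is also bonded to N4, and N4 is doubly bonded to the methylene carbon C2. As drawn, B6 bears a formal negative charge and N4 a formal positive one. In both reactions C8-C2 forms and C3-B6 breaks. C9-C3 rises to a double bond, C8-C9 drops to a single bond, and N4-C2 drops to a single bond. The ring of reacting atoms runs through C2, N4, B6, C3, C9 and C8. The third substituent on N4 is a methylene carbon outside this ring, and it carries the one group that is changed: a 2-furyl group in the 2-furyl member and a propyl group in the propyl member. Between this group and either C2 or B6, the atoms on which a bond forms or breaks, stand that methylene carbon and N4. Each product is a neutral aminoborane. Its N4 is bonded to B6, which keeps both fluorines, to the unchanged methylene carbon, and to C2. C2 begins a chain through C8 and C9 that ends in a double bond between C9 and C3.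

A gap is called only where it is larger than 1.0 kcal/mol; the kind of energy and the medium stay the same throughout: electronic energy, in the gas phase; for either member a barrier is the height above the reactant at its lowest located minimum; no structure is optimised anew for either level: the geometries are those of B3LYP-D3(BJ)/def2-SVP. Each member's transition state is a boat; the chair paths are not compared here.

At B3LYP-D3(BJ)/def2-SVP the barrier is 10.2 kcal/mol for the 2-furyl member and 11.3 kcal/mol for the propyl member; between the two lies a gap of 1.1 kcal/mol, the 2-furyl member being the lower.

At B3LYP-D3(BJ)/def2-TZVP, the 2-furyl member has a barrier of 11.5 kcal/mol and the propyl member one of 11.8 kcal/mol; the gap, 0.3 kcal/mol, is too close to call.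

Between B3LYP-D3(BJ)/def2-SVP and B3LYP-D3(BJ)/def2-TZVP the two barriers move by +1.3 kcal/mol (the 2-furyl member) and +0.5 kcal/mol (the propyl member); the gap, the propyl member's barrier less the 2-furyl member's, goes from +1.1 kcal/mol to +0.3 kcal/mol: a move of 0.8 kcal/mol.

Over 101 counted pairs, made of 97 reactions of this class, 1.5 kcal/mol is the median size of a barrier's move and 0.3 kcal/mol that of a gap's; eight of ten gaps move by 0.5 kcal/mol or less; the order that is called at B3LYP-D3(BJ)/def2-SVP, in 71 pairs, stands at B3LYP-D3(BJ)/def2-TZVP in 66, is turned round in none and is too close to call in 5; this pair is one of those counted.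

For a further pair of this class, the estimate of the gap at B3LYP-D3(BJ)/def2-TZVP is the gap at B3LYP-D3(BJ)/def2-SVP, to within 0.5 kcal/mol in eight cases of ten; a barrier by itself moves by 1.5 kcal/mol in the median, at least twice as far as a gap (0.3 kcal/mol); what is counted is what the change of level does to a pair's gap, not the error of either level.

This pair's gap moves by 0.8 kcal/mol, beyond the allowance of 0.5 kcal/mol; the 2-furyl member has the lower barrier at B3LYP-D3(BJ)/def2-SVP; at B3LYP-D3(BJ)/def2-TZVP the two are too close to call.

How often such an estimate holds was counted on some computed cases of the class; for further cases it may hold less often.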